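In `COC(=O)[CH:7]=[N+:9]=[N-:1].CS(=O)(=O)/[N:5]=[CH:3]/C>>COC(=O)[C@@H:7]1[N:9]=[N:1][N:5](S(C)(=O)=O)[C@@H:3]1C`, a methyl ester group and one hydrogen sit on C7, a methanesulfonyl group sits on N5, and a methyl group and one hydrogen sit on C3. As drawn, from left to right, this step is a 1,3-dipolar cycloaddition of a diazo compound to an imine. The left side holds two separate molecules. Methyl diazoacetate has the chain C7, N9, N1, with a double bond C7-N9, a formal positive charge on the central nitrogen N9 and a formal negative charge on the terminal nitrogen N1. The imine has its double bond between C3 and N5. The right side holds one molecule, a triazoline: a five-membered ring of C7, N9, N1, N5 and C3 in that order, with a double bond between N9 and N1 and no formal charges. Two bonds are new on the product side: C7-C3 links the diazo carbon to the imine carbon, and N1-N5 links the terminal nitrogen to the imine nitrogen. C7-N9 drops to a single bond, and C3-N5 drops to a single bond. N5 is bonded in the ring product to three atoms: N1, C3 and the sulfur of the sulfonyl group. C7 and C3 are neighbouring stereocentres in the product, each drawn with a defined configuration. A reaction energy is the difference between the separate, relaxed molecules of the two sides; the comparison is of electronic energies in the gas phase; one set of geometries, optimised at B3LYP-D3(BJ)/def2-SVP, serves both levels. From B3LYP-D3(BJ)/def2-SVP to ωB97M-V/def2-TZVP this step's reaction energy goes from -13.7 kcal/mol to -15.3 kcal/mol; that is a shift of -1.6 kcal/mol. Within the class, over 68 counted steps, the median shift is -2.1 kcal/mol, with eight of ten between -3.3 kcal/mol and -1.1 kcal/mol; this step is among those counted and lies inside that span. Given a further step of the class, take 2.1 kcal/mol off the value at B3LYP-D3(BJ)/def2-SVP, and the result estimates its reaction energy at ωB97M-V/def2-TZVP, with a margin of 1.2 kcal/mol, as far as that span reaches from the median; that margin is on the change of level alone. For this step the rule yields -13.7 kcal/mol less 2.1 kcal/mol, that is -15.8 kcal/mol; the value computed at ωB97M-V/def2-TZVP is -15.3 kcal/mol; the difference, 0.5 kcal/mol, is inside the margin.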